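Stand with me at the reactant end of the path and just look at the molecule, `c1coc([C:5]2=[CH:9][CH:4]=[CH:6]C[CH2:3]2)c1`. You have a six-membered carbon ring that carries a furyl group on C5. C5 is double-bonded to C9, C9 is single-bonded to C4, and C4 is double-bonded to C6. On its other side C5 is joined to C3, a saturated carbon that holds the hydrogen H3. One further saturated carbon links C3 and C6 and closes the ring.

Now look at the product, `c1coc([C:5]2=[CH:3]C[CH2:6][CH:4]=[CH:9]2)c1`. Where is H3? It stands on C6. So H3-C3 breaks and H3-C6 forms. What happens to the carbon skeleton? C3-C5 rises to a double bond and C5-C9 drops to a single bond. C9-C4 rises to a double bond and C4-C6 drops to a single bond. The furyl group stays on C5 throughout, and the ring keeps its six atoms.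

That leaves you with three questions. How do the two bonds to H3 change relative to each other? Where on the path does the transition state lie? And how high is the barrier?

Two conventions are needed for what comes next. For the bonds, the bond orders are of Wiberg's kind, in the IAO basis and the charges are IAO charges. For the energies, unless something else is named, an energy here is an electronic energy at B3LYP-D3(BJ)/def2-SVP in the gas phase, and a barrier is counted from the minimum at the reactant end of the path.

Start near the beginning of the stretch and keep your eye on H3 and its two carbon neighbours. The calculation finds that at 7% of the stretch of the path in which the bonds change the electronic energy at B3LYP-D3(BJ)/def2-SVP in the gas phase is 20.8 kcal/mol above the minimum at the reactant end of the path, with H3-C6 at 1.99 Å (bond order 0.05), H3-C3 at 1.13 Å (0.86).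

What do you look at next? The same two distances and the same two bond orders, now close to the product end. There, at 94% of that stretch the energy is 21.5 kcal/mol, with H3-C6 at 1.13 Å (bond order 0.86), H3-C3 at 2.01 Å (0.05).

Now take the question of sequence. Does one bond to H3 go and the other come afterwards? In the computed path, along the path H3-C3 and H3-C6 change together.

And where is the top? Following the same scale of the path, the transition state comes at 51% of the stretch of the path in which the bonds change.

That brings you to the height. The climb from the reactant minimum to that saddle point comes out as a barrier in electronic energy above the minimum at the reactant end of the path at B3LYP-D3(BJ)/def2-SVP in the gas phase that comes to 44.0 kcal/mol. Is that number tied to one method alone? A second treatment on the same geometries yields a barrier in electronic energy above the minimum at the reactant end of the path at ωB97M-V/def2-TZVP//B3LYP-D3(BJ)/def2-SVP in the gas phase that comes to 44.5 kcal/mol.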